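The opening thought on seeing `COC(=O)[c:2]1o[cH:6][cH:5][cH:8]1.C/[N:1]=[CH:3]/c1ccoc1>>COC(=O)[C@@:2]12O[C@@H:6]([CH:5]=[CH:8]1)[N:1](C)[C@H:3]2c1ccoc1` goes to the two unsaturated parts of the drawing. On the left stands a five-membered ring with one oxygen and an ester group at C2. On the right stands a carbon-nitrogen double bond between N1 and C3, with a methyl group on N1 and a second five-membered ring on C3. The drawn product has two new bonds, C2-C3 and C6-N1, and the ring oxygen ends as a bridge. C8-C5 rises to a double bond, while C2-C8, C5-C6 and C3-N1 each drop to a single bond.

As drawn, from left to right, this step is a hetero-Diels-Alder reaction of a diene with a heterodienophile. Partner A is `COC(=O)[c:2]1[cH:8][cH:5][cH:6]o1`, which bears C2, C5, C6 and C8, and partner B is `C/[N:1]=[CH:3]/c1ccoc1`, which bears N1 and C3.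

The forecaster reasoned that the ring of partner A would act as the four-atom component and the imine of partner B as the two-atom component. Loss of the ring's stabilization should weigh on the barrier. The ester on C2 should weaken partner A as a diene. The simple methyl on N1 should leave partner B a poor electrophile. The forecaster concluded that the pair was poorly matched and that the barrier would carry the cost of that mismatch. The two forming bonds were thought to be unequal. The forecaster expected C2-C3 to lag since it would link the ester-bearing centre to the furyl-bearing centre. C6-N1 should be the shorter of the two at the transition state, with an unsubstituted carbon at one end and the lone pair and small radius of nitrogen at the other. The forecaster judged that the transition state should be central, with the loss of the ring's stabilization partly under way.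

The energies come next. The level is ωB97M-V/def2-TZVP//B3LYP-D3(BJ)/def2-SVP in the gas phase, the energies are given in electronic energy and a barrier is counted from the separated molecules, unless something else is named. Between the two sides of the drawn reaction the calculation has a reaction energy of 1.2 kcal/mol at ωB97M-V/def2-TZVP//B3LYP-D3(BJ)/def2-SVP in the gas phase, in electronic energy, between the separate, relaxed molecules of the two sides. The climb to the saddle point comes out as a 30.6 kcal/mol barrier at ωB97M-V/def2-TZVP//B3LYP-D3(BJ)/def2-SVP in the gas phase, in electronic energy, above the separated molecules. The blind forecast of 28.0 kcal/mol for the barrier in electronic energy above the separated molecules at ωB97M-V/def2-TZVP//B3LYP-D3(BJ)/def2-SVP in the gas phase lies 2.6 kcal/mol under the calculated value.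

The frontier orbitals describe the separated molecules. Partner A has the HOMO of partner A at -6.8 eV at B3LYP-D3(BJ)/def2-SVP and the LUMO of partner A at -1.3 eV at B3LYP-D3(BJ)/def2-SVP. Partner B has the HOMO of partner B at -6.4 eV at B3LYP-D3(BJ)/def2-SVP and the LUMO of partner B at -0.9 eV at B3LYP-D3(BJ)/def2-SVP. The gap from the HOMO of partner A to the LUMO of partner B at B3LYP-D3(BJ)/def2-SVP, 5.9 eV, is larger than the gap from the HOMO of partner B to the LUMO of partner A at B3LYP-D3(BJ)/def2-SVP, 5.2 eV.

The saddle point itself is the endo structure, and its reacting atoms form a ring of six. For the carbon-carbon bond, the optimised geometry has C2-C3 measuring 2.31 Å at the transition state. The forecast of 2.30 Å for C2-C3 is 0.01 Å shorter than the calculated value and counts as a hit. The carbon-nitrogen bond on the other side of the ring appears in the same structure as C6-N1 measuring 1.73 Å. The forecast of 2.10 Å for C6-N1 is 0.37 Å longer than the calculated value. For comparison, the closed product has C2-C3 measuring 1.60 Å at the product end of the path and C6-N1 measuring 1.48 Å.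

Bonding can be followed as well as distance. By bond order is meant the Wiberg bond order in the IAO basis, by charge the IAO charge, at B3LYP-D3(BJ)/def2-SVP. At the saddle point the forming bonds show C2-C3 with a bond order of 0.32 at the transition state and C6-N1 with a bond order of 0.66. Around the old ring the computed structure has C8-C5 with a bond order of 1.66, C2-C8 with a bond order of 1.20 and C5-C6 with a bond order of 1.14. The imine bond stands with C3-N1 with a bond order of 1.32.

The charges stay close to the picture of two neutral partners only as far as the numbers go. C6 carries a charge of 0.05 e on C6 at the reactant end of the path and then a charge of 0.15 e on C6 at the transition state. N1 has a charge of -0.27 e on N1 at the reactant end of the path and then a charge of -0.25 e on N1 at the transition state. Across the two molecules the computed structure shows a net charge of -0.01 e on partner A at the transition state and a net charge of 0.01 e on partner B at the transition state.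

How far have the bonds come? C2-C3 stands at 36% of its change in bond order at the transition state, and C6-N1 stands at 68% of its change in bond order. C6-N1 is further along than C2-C3 at the transition state. Along the path the bonds change in one stage. The two forming bonds have made 52% of their change in bond order on average at the transition state. The blind forecast that the transition state would be central holds: the transition state is central.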